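We stand at the reactant end of the path, with every bond as drawn on the left, and we write the step out in full: `CC(=O)/[N:7]=[C:9](\[S-])[NH2+:3]c1ccc(Cl)cc1.[OH2:5]>>CC(=O)[NH:7][C:9](=S)[NH:3]c1ccc(Cl)cc1.[OH2:5]`. The step drawn here, read from left to right, is a proton transfer step of an addition of a nitrogen nucleophile to a heterocumulene (the proton moves in the zwitterion over one relay molecule).

Let us read the left side slowly. N3 carries the positive charge and holds the chlorophenyl ring, C9 and two hydrogens, one of them H3. C9 stands between N3 and N7 and also bears the sulfur, which carries the negative charge. N7 is doubly bonded to C9 and bears the acetyl group. The second partner is a single water molecule, with O5 holding H5.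

Now the right side. The former H3 stands on O5 and the former H5 stands on N7. Both formal charges are gone, and the sulfur is doubly bonded to C9. Two bonds form, H3-O5 and N7-H5, and two break, H3-N3 and O5-H5. N7-C9 drops to a single bond. The water gives up H5 and takes up H3 in the same step, so a water molecule stands on both sides of the arrow.

What follows is electronic energy at B3LYP-D3(BJ)/ma-def2-SVP (with p functions on hydrogen) in a conductor-like polarizable continuum model of water wherever nothing else is named, with each barrier counted from the complex of the two partners; the geometries were optimised in that medium too. Bond orders are Wiberg bond orders in the IAO basis.

We look at H3 and H5 and the four bonds around them. In the calculation, 3% into the stretch of the path in which the bonds change, the electronic energy at B3LYP-D3(BJ)/ma-def2-SVP (with p functions on hydrogen) in a conductor-like polarizable continuum model of water stands at 1.9 kcal/mol above the complex of the two partners; H3-O5 is 1.66 Å long (bond order 0.14), N7-H5 is 1.81 Å long (0.13), H3-N3 is 1.06 Å long (0.73), O5-H5 is 0.99 Å long (0.74).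

How high is the climb? The calculation finds a barrier of 9.1 kcal/mol in electronic energy above the complex of the two partners at B3LYP-D3(BJ)/ma-def2-SVP (with p functions on hydrogen) in a conductor-like polarizable continuum model of water; beside it stands a barrier of 12.2 kcal/mol in electronic energy above the complex of the two partners at ωB97M-V/def2-TZVP//B3LYP-D3(BJ)/ma-def2-SVP (with p functions on hydrogen) in a conductor-like polarizable continuum model of water.

Where on the path does the summit lie? The transition state comes at 39% of the stretch of the path in which the bonds change. And how far have the bond changes come there? Judged by how far the bond changes have come, the transition state is central.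

What do the four bonds around H3 and H5 look like at that place? As computed, 39% into the stretch of the path in which the bonds change, the electronic energy at B3LYP-D3(BJ)/ma-def2-SVP (with p functions on hydrogen) in a conductor-like polarizable continuum model of water stands at 9.1 kcal/mol above the complex of the two partners; H3-O5 is 1.15 Å long (bond order 0.50), N7-H5 is 1.51 Å long (0.29), H3-N3 is 1.39 Å long (0.37), O5-H5 is 1.08 Å long (0.58).

Which of the two new bonds has come further? At the transition state, N7-H5 is less advanced than H3-O5. Which of the two breaking bonds has come further? At the transition state, H3-N3 is further along than O5-H5.

H5 is shared between O5 and N7. Do its two bonds, N7-H5 and O5-H5, change together or one after the other? Along the path N7-H5 and O5-H5 change together.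

Then we return to the same four bonds: H3-O5 and N7-H5 on the one hand, H3-N3 and O5-H5 on the other. On the computed path, 98% into the stretch of the path in which the bonds change, the electronic energy at B3LYP-D3(BJ)/ma-def2-SVP (with p functions on hydrogen) in a conductor-like polarizable continuum model of water stands at 9.4 kcal/mol below the complex of the two partners; H3-O5 is 0.98 Å long (bond order 0.79), N7-H5 is 1.04 Å long (0.78), H3-N3 is 1.99 Å long (0.07), O5-H5 is 1.79 Å long (0.10).

By the calculation, at 98% of that stretch the path is not yet at its end: the energy there lies 12.4 kcal/mol above the minimum at the product end of the path. The step shows a reaction energy in electronic energy between the minima at the two ends of the path at B3LYP-D3(BJ)/ma-def2-SVP (with p functions on hydrogen) in a conductor-like polarizable continuum model of water that comes to -21.8 kcal/mol.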